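In `CCC[CH2:4][OH:7].CCC[N:8]=[CH2:5]>>CCC[CH:4]=[O:7].CCC[NH:8][CH3:5]`, which bonds have to be made and broken, and what is each molecule on either side?

The step drawn here, read from left to right, is an uncatalysed transfer of two hydrogens from an alcohol to an imine.

Two new bonds stand on the product side: H4-C5 forms and H7-N8 forms. Two bonds are gone: H4-C4 breaks and O7-H7 breaks. Now take the molecules one by one. The alcohol on the left is butanol: C4 carries a propyl group, O7, H4 and one unnamed hydrogen, and O7 carries H7. The imine on the left has a propyl group on N8, and C5 is the methylene end of its double bond, with two unnamed hydrogens. On the right, the alcohol has become butanal. C4-O7 rises to a double bond, and C4 is the aldehyde carbon, bonded to O7, the propyl group and one hydrogen. The imine has become an amine. C5-N8 drops to a single bond, and C5, with the former H4 and its two unnamed hydrogens, is a methyl group on N8. N8 now bears three substituents: that methyl group, the propyl group and the former H7. All four molecules are drawn neutral, and none of them contains a ring.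

Reaction energies are differences between the separate, relaxed molecules of the two sides; the comparison is of electronic energies in the gas phase; only the level of the energy changes: the geometries are those of B3LYP-D3(BJ)/def2-SVP. At B3LYP-D3(BJ)/def2-SVP this step's reaction energy is -10.2 kcal/mol; at B3LYP-D3(BJ)/def2-TZVP it is -8.4 kcal/mol: a shift of +1.8 kcal/mol. For this class (168 counted steps), the same change of level shifts the reaction energy by +2.1 kcal/mol in the median, by +1.2 kcal/mol to +3.2 kcal/mol in eight of ten; this step is among those counted and lies inside that span. For a further step of this class, its reaction energy at B3LYP-D3(BJ)/def2-SVP plus 2.1 kcal/mol stands for the one at B3LYP-D3(BJ)/def2-TZVP, give or take 1.1 kcal/mol (how far the span above reaches from its median); the margin tells how well the one level can stand in for the other in this class, not how accurate either is. This step by the rule: -10.2 kcal/mol plus 2.1 kcal/mol comes to -8.1 kcal/mol; the calculation at B3LYP-D3(BJ)/def2-TZVP has -8.4 kcal/mol; the difference, 0.3 kcal/mol, is inside the margin.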